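`N#C[c:7]1[cH:1][cH:5]o[cH:2]1.O=C(C(F)(F)F)[CH:8]=[CH2:4]`

Look at the ring of six reacting atoms: C5, C1, C7 and C2 from the furan ring, C4 and C8 from the carbon-carbon double bond of the partner `[CH2:4]=[CH:8]C(=O)C(F)(F)F`. Two new bonds form, C5-C8 and C2-C4. C8-C4, C5-C1 and C7-C2 drop to single bonds, and C1-C7 rises to a double bond.

Now you make one change. The group on C7 is cyano in `N#C[c:7]1[cH:1][cH:5]o[cH:2]1` and bromo in `Br[c:7]1[cH:1][cH:5]o[cH:2]1`, and the partner stays the same. Where does that group sit? C7 takes part in neither new bond. It is joined directly to C2, one end of C2-C4. C7 is also joined to C1, and C1 is joined to C5, one end of C5-C8.

That leaves you with some open questions. What does the swap do to the barrier? What happens at C2-C4, the new bond next to the group? And what happens at C5-C8?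

Take the barrier to begin with. Here, barriers are counted from the separated molecules; unless something else is named they are given in electronic energy, in the gas phase, at ωB97M-V/def2-TZVP//B3LYP-D3(BJ)/def2-SVP. In the calculation, from the bromo member to the cyano member the barrier in electronic energy above the separated molecules at ωB97M-V/def2-TZVP//B3LYP-D3(BJ)/def2-SVP in the gas phase goes up by 3.5 kcal/mol, from 11.6 kcal/mol to 15.1 kcal/mol.

Now turn to the two transition states. For the language of bond progress, bond orders are Wiberg bond orders in the IAO basis, at B3LYP-D3(BJ)/def2-SVP. Start with C2-C4, the new bond at the neighbour of C7. Set side by side, the two members are about the same in the C2-C4 distance, the share of its change in bond order that C5-C8 has made and the share of its change in bond order that C2-C4 has made, all at the transition state.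

And what is the distance across C5-C8? C5-C8 at the transition state of the cyano member, 2.67 Å, is longer than that bond at the transition state of the bromo member, 2.63 Å.

Inside each member, which new bond has come further? You can take the bromo member from its optimised structure: C2-C4 is further along than C5-C8 at the transition state of the bromo member. For the other member, at the transition state of the cyano member, C5-C8 is less advanced than C2-C4.

Where on the path do these saddle points stand? The transition state is early in both members.

Where does the step end? The reaction energy in electronic energy between the separate, relaxed molecules of the two sides at ωB97M-V/def2-TZVP//B3LYP-D3(BJ)/def2-SVP in the gas phase for the cyano member, -13.9 kcal/mol, is higher than that for the bromo member, -16.9 kcal/mol.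

Finally, go back to your barrier and set beside it the one from the geometry calculation: the barrier in electronic energy above the separated molecules at B3LYP-D3(BJ)/def2-SVP in the gas phase for the bromo member, 5.8 kcal/mol, is lower than that for the cyano member, 8.4 kcal/mol.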